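Bonds to make and break, read from `CO[C:9](=[CH2:5])[CH2:7][O:2][C:8](C)=[S:4]>>CO[C:9]([CH2:5][S:4][C:8](C)=[O:2])=[CH2:7]`: S4-C5 forms, O2-C7 breaks.

The step drawn here, read from left to right, is a [3,3] rearrangement of an O-allylic thiono compound to the S-allylic thiolo compound, drawn as one step.

The left side is one open-chain molecule. C8 is the thiono carbon, double-bonded to S4 and singly bonded to O2, and O2 is attached to the methylene carbon C7. The allylic unit runs C7, C9, C5, with a drawn double bond between C9 and the terminal methylene C5. The six atoms S4, C8, O2, C7, C9 and C5 make one chain, and its two ends are S4 and C5. The right side is again one open-chain molecule, an isomer of the left one, with S4 linking C8 to the methylene carbon C5. C8-O2 rises to a double bond and S4-C8 drops to a single bond, which puts a carbonyl group at C8. C7-C9 rises to a double bond and C9-C5 drops to a single bond, which makes C7 the terminal methylene. A methoxy group sits on C9, and a methyl group sits on C8.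

A reaction energy here is the product side's energy less the reactant side's, taken between the reactant and the product, each at its lowest located minimum; the class is one in which one molecule becomes another; everything here is at B3LYP-D3(BJ)/def2-SVP in the gas phase, the geometries and harmonic frequencies too. The electronic reaction energy of this step, -12.5 kcal/mol, becomes -13.3 kcal/mol with zero-point energy: the correction amounts to -0.8 kcal/mol. Every vibration keeps some energy even at absolute zero, its zero-point energy; the number of molecules stays the same, so no free motion is traded for vibration: the correction comes from vibrations that have grown stiffer or softer. Across all classes, over 14,077 computed steps in which one molecule becomes another (none larger than 26 non-hydrogen atoms), around a median of 0.0 kcal/mol, four in five of the corrections lie from -0.9 kcal/mol to +1.8 kcal/mol; so a step of no known class is estimated by its electronic reaction energy unchanged, with 1.8 kcal/mol as the margin. Among 344 counted steps of this class the median correction is -0.8 kcal/mol; -1.0 kcal/mol to -0.7 kcal/mol holds four in five; the step told here stands inside that range. On a further step of the class the estimate of the reaction energy with zero-point energy is its electronic reaction energy less 0.8 kcal/mol, give or take 0.2 kcal/mol, that range's farthest reach from its median; both margins are on the correction between the two kinds of energy, neither on the level's own error. Here the rule by the count of molecules leaves -12.5 kcal/mol as it stands, and the calculation gives -13.3 kcal/mol: a gap of 0.8 kcal/mol, inside that rule's margin of 1.8 kcal/mol. The class's rule on this step: -12.5 kcal/mol less 0.8 kcal/mol gives -13.3 kcal/mol, which is the computed value to the tenth; the nearer estimate is the class's.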